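Let us put the step on the board just as it is drawn: `CC(=O)[CH:3]=[N+:8]=[N-:6].Brc1ccc(C[C:2]#[CH:4])cc1>>CC(=O)[C@@H:3]1[N:8]=[N:6][C:2](Cc2ccc(Br)cc2)=[CH:4]1`. The forecaster thought at once of the acetyl group on C3 and expected it to pull electron density out of that carbon. The step drawn here, read from left to right, is a 1,3-dipolar cycloaddition of a diazo compound to an alkyne. Partner A is `CC(=O)[CH:3]=[N+:8]=[N-:6]`, which bears C3, N6 and N8, and partner B is `[CH:4]#[C:2]Cc1ccc(Br)cc1`, which bears C2 and C4.

Before going on with that line of thought, we read off the drawing what has to change. C3 carries the acetyl group and a hydrogen, and N8 stands between C3 and N6. C4 is the terminal carbon of the triple bond, and C2 carries the methylene that leads to the bromophenyl ring. Two bonds form, C3-C4 and N6-C2, and a ring of five atoms closes. C3-N8 drops to a single bond. C4-C2, a triple bond on the left of the arrow, is drawn double on the right. Let us mark those two new bonds in colour and keep them in view.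

Now back to the forecaster, who has only this drawing to go on. The forecaster reasoned that the acetyl group would make partner A a poorer nucleophile than a diazo compound lacking that group. To the forecaster, partner B was an unactivated alkyne whose bromoaryl ring would sit too far from the triple bond to matter. Neither partner should be strongly polarised toward the other, and the forecaster concluded that orbital overlap should be weak. The barrier should then stand above that of the unsubstituted pairing, and the forecaster guessed a figure for it in electronic energy. The forecaster expected C3 to lead the attack on C4, so C3-C4 should be the shorter forming bond at the transition state and N6-C2 should be the longer; it guessed a length for each. The forecaster judged the step strongly exothermic, and it concluded that the transition state should be early with both forming bonds still long.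

We turn to the calculation, beginning with the height of the climb. Unless something else is named, an energy here is an electronic energy at ωB97M-V/def2-TZVP on geometries from B3LYP-D3(BJ)/def2-SVP in the gas phase and a barrier is counted from the separated molecules. Level after level on the same structures (the saddle point and the minima on both sides, from B3LYP-D3(BJ)/def2-SVP), the barrier in electronic energy above the separated molecules in the gas phase reads 13.0 kcal/mol at B3LYP-D3(BJ)/def2-SVP, 11.1 kcal/mol at B3LYP-D3(BJ)/6-31G(d), 16.1 kcal/mol at B3LYP-D3(BJ)/def2-TZVP, 14.7 kcal/mol at PBE0-D3(BJ)/def2-TZVP and 16.8 kcal/mol at ωB97M-V/def2-TZVP. The blind forecast of 21.0 kcal/mol for the barrier in electronic energy above the separated molecules at ωB97M-V/def2-TZVP//B3LYP-D3(BJ)/def2-SVP in the gas phase came out 4.2 kcal/mol too high.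

What does each partner pay in distortion on the way up? The electronic distortion energy of partner B at B3LYP-D3(BJ)/def2-SVP in the gas phase, 9.6 kcal/mol, is smaller than that of partner A, 21.5 kcal/mol. Set beside these two stands an electronic interaction energy of -18.0 kcal/mol between the two distorted partners at the transition state at B3LYP-D3(BJ)/def2-SVP in the gas phase.

Now the geometry, and we go to the board with the two marked bonds. The path runs in one stage. The optimised structure has C3-C4 measuring 2.20 Å at the transition state. The forecast of 2.25 Å for C3-C4 came out 0.05 Å too long, which counts as a hit. On the nitrogen side we find N6-C2 measuring 2.26 Å. The forecast of 2.45 Å for N6-C2 came out 0.19 Å too long. For scale, the closed ring has C3-C4 measuring 1.49 Å at the product end of the path and N6-C2 measuring 1.43 Å.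

Lengths alone leave us one more thing to look at, the bonding itself. Here by bond order is meant the Wiberg bond order in the IAO basis, by charge the IAO charge, at B3LYP-D3(BJ)/def2-SVP. The bond order of C3-C4 at the transition state, 0.32, and that of N6-C2, 0.28, are about the same. Among the bonds that the partners bring with them we find C3-N8 with a bond order of 1.26 at the transition state, C4-C2 with a bond order of 2.52 and N8-N6 with a bond order of 2.27. That brings us to the position of the transition state on the path. C3-C4 stands at 31% of its change in bond order, and N6-C2 stands at 25% of its change in bond order. On average the two forming bonds stand at 28% of their change in bond order. The blind forecast that the transition state would be early holds: the transition state is early.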